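The bonds to be made and broken carry the atom labels of this reaction: `CC(C)[C:6](C)=[C:7]=O.COC[CH:4]=[O:5]>>COC[C@@H:4]1[C@@:6](C)(C(C)C)[C:7](=O)[O:5]1`. As drawn, from left to right, this step is a [2+2] cycloaddition of a ketene with a carbonyl compound to a beta-lactone. Two separate molecules stand on the left side. The ketene `C[C:6](=[C:7]=O)C(C)C` has a double bond between C6 and C7, and C6 bears a methyl group and an isopropyl group. The aldehyde `COC[CH:4]=[O:5]`, methoxyacetaldehyde, has its carbonyl group in C4 and O5, and C4 bears a methoxymethyl group and a hydrogen. One molecule stands on the right side, `COC[C@H:4]1[O:5][C:7](=O)[C@:6]1(C)C(C)C`, and it holds every atom of both reactants. New on this side is the bond C6-C4, which joins the substituted carbon of the ketene to the aldehyde carbon. Also new is the bond C7-O5, which joins the carbonyl carbon of the ketene to the aldehyde oxygen. Gone from the left side are the second bonds of two double bonds: C6-C7 drops to a single bond, and C4-O5 drops to a single bond. The product contains a four-membered ring of three carbons and one oxygen. On the product side C6 is a quaternary carbon with four single bonds, and both C6 and C4 are stereocentres, each drawn with a defined configuration. In this class two molecules become one; for both reaction energies the reactant side's energy is taken off the product side's: a difference between the separate, relaxed molecules of the two sides; the geometries, the harmonic frequencies and the energies all come from one level, B3LYP-D3(BJ)/def2-SVP in the gas phase. A correction of +4.8 kcal/mol leads from this step's reaction energy of -36.4 kcal/mol in electronic energy to -31.6 kcal/mol with zero-point energy. Zero-point energy is what vibrations hold even at absolute zero; one molecule made from two has more vibrations than the two had together. Over 22,029 computed steps of every class in which two molecules become one (up to 28 non-hydrogen atoms), the median of the corrections is +4.5 kcal/mol and four in five fall between +3.4 kcal/mol and +5.6 kcal/mol; so a step of no known class is estimated by its electronic reaction energy plus 4.5 kcal/mol, with 1.1 kcal/mol as the margin. That margin comes from the classes counted, most of them cycloadditions, and holds less often outside them. Counting this class alone, 383 steps give a median correction of +4.8 kcal/mol, four in five between +4.2 kcal/mol and +5.2 kcal/mol; the step told here stands inside that range. To estimate the reaction energy with zero-point energy of a further step of this class, add 4.8 kcal/mol to its electronic reaction energy and allow 0.6 kcal/mol (how far that range reaches from its median); such a margin covers the correction alone and says nothing of how accurate either reaction energy is. For this step the coarser estimate is -31.9 kcal/mol, the computed value -31.6 kcal/mol: 0.3 kcal/mol away, inside the coarser rule's margin of 1.1 kcal/mol. With the class's median, -36.4 kcal/mol plus 4.8 kcal/mol, the estimate for this step, -31.6 kcal/mol, meets the computed value to the tenth; on this step the class's rule is the closer of the two.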